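`[O:1]=[CH2:5].C[C:8](=O)[NH2:9]`

Two bonds have to be made and one has to be broken. C5-N9 forms, C8-O1 forms, and C8-N9 breaks. The partners are formaldehyde, `[O:1]=[CH2:5]`, and acetamide, `C[C:8](=O)[NH2:9]`; the product is `C[C:8](=O)[O:1][CH2:5][NH2:9]`.

What do the drawn structures say about the change as a whole? In the amide, N9 is bonded to the carbonyl carbon C8. In the product, N9 is bonded to the methylene carbon C5, and C8 carries O1 in its place. The unit made of O1 and C5 has been inserted between C8 and N9. The double bond C5-O1 drops to a single bond. The four reacting atoms O1, C5, N9 and C8 make up a ring of four atoms at the transition state.

Several things are open. How high is the barrier? Where on the path does the transition state lie? Do the two new bonds change together or one after the other?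

Two conventions are needed to follow the path. For the energies, barriers are counted from the complex of the two partners; unless something else is named they are given in electronic energy, in the gas phase, at B3LYP-D3(BJ)/def2-SVP. For the bonds, by bond order is meant the Wiberg bond order in the IAO basis.

Where do the four atoms stand at the reactant end of the stretch? Look at the distance from N9 to C5, at the distance from O1 to C8, and at the amide bond. The calculation gives this setting: 2% into the stretch of the path in which the bonds change, the electronic energy at B3LYP-D3(BJ)/def2-SVP in the gas phase stands at 8.9 kcal/mol above the complex of the two partners; C5-N9 is 2.41 Å long (bond order 0.08), C8-O1 is 2.64 Å long (0.00), C8-N9 is 1.39 Å long (1.12).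

Where does the top of the path lie? According to the calculation, the transition state comes at 44% of the stretch of the path in which the bonds change.

How high is that top? The calculation gives a 39.2 kcal/mol barrier in electronic energy above the complex of the two partners at B3LYP-D3(BJ)/def2-SVP in the gas phase. On the same geometries the calculation also gives a 38.1 kcal/mol barrier in electronic energy above the complex of the two partners at ωB97M-V/def2-TZVP//B3LYP-D3(BJ)/def2-SVP in the gas phase.

What does the ring of four atoms look like right beyond the top? The same three contacts are the ones to watch: the nitrogen on the methylene carbon, the oxygen on the carbonyl carbon, and the old amide bond. In the calculation, 49% into the stretch of the path in which the bonds change, the electronic energy at B3LYP-D3(BJ)/def2-SVP in the gas phase stands at 38.5 kcal/mol above the complex of the two partners; C5-N9 is 1.56 Å long (bond order 0.83), C8-O1 is 1.94 Å long (0.36), C8-N9 is 1.66 Å long (0.66).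

The last question concerns the sequence of the two new bonds. One of them ties N9 to C5, the other ties O1 to C8, and both belong to the same ring. Does one of them change ahead of the other? The calculation finds that along the path C8-O1 lags behind C5-N9.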